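Let's begin at the reactant end of the path, where every bond you see stands as drawn. Here is the step, with the reacting atoms labelled: `[CH:3]#[N+:7][NH-:6].CC(C)(C)OC[C:5]#[CH:9]>>CC(C)(C)OC[c:5]1[cH:3][n:7][nH:6][cH:9]1`. The step drawn here, read from left to right, is a 1,3-dipolar cycloaddition of a nitrile imine to an alkyne.

Take the first molecule, `[CH:3]#[N+:7][NH-:6]`. It is a chain of three heavy atoms: C3 carries one hydrogen and a triple bond to N7, N7 carries the formal plus charge, and N6, joined to N7 by a single bond, carries the formal minus charge and one hydrogen. Now the second molecule, `CC(C)(C)OC[C:5]#[CH:9]`. You see a triple bond between C5 and C9; C9 is the terminal carbon with its hydrogen, and C5 bears a methylene group, which leads through an oxygen to a tert-butyl group. That side chain reappears on the right in `CC(C)(C)OC[c:5]1[cH:3][n:7][nH:6][cH:9]1`, a molecule with a ring of five atoms. Go round that ring and you meet C3, N7, N6, C9 and C5.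

Read the two sides against each other and you find that two bonds form, C3-C5 and N6-C9. C3-N7 and C5-C9, triple bonds on the left, both sit in the ring on the right, and so does N7-N6.

You have the structures; the path comes next, and you need two conventions for it. Unless something else is named, an energy here is an electronic energy at B3LYP-D3(BJ)/def2-SVP in the gas phase and a barrier is counted from the complex of the two partners. The bond orders are of Wiberg's kind, in the IAO basis.

Keep your eye on C3 and C5, and on N6 and C9, the pairs that end up bonded. Once 1% of the stretch of the path in which the bonds change lies behind, the electronic energy at B3LYP-D3(BJ)/def2-SVP in the gas phase has come to 9.0 kcal/mol above the complex of the two partners; C3-C5 measures 2.59 Å (bond order 0.07), N6-C9 measures 2.63 Å (0.07).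

Where does the transition state lie? The transition state is reached at 21% of the stretch of the path in which the bonds change. And how high does it stand? The calculation gives a barrier of 12.2 kcal/mol in electronic energy above the complex of the two partners at B3LYP-D3(BJ)/def2-SVP in the gas phase, and beside it a barrier of 12.6 kcal/mol in electronic energy above the complex of the two partners at ωB97M-V/def2-TZVP//B3LYP-D3(BJ)/def2-SVP in the gas phase. How far have the two forming bonds come at that point? At the transition state the two forming bonds stand, on average, at 16% of their change in bond order; under 40% counts as early and over 60% as late, so it is early; the per cent of the stretch measures something else, the place on the way. Along the path the bonds change in one stage.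

Now look at C3-C5 and N6-C9 again, near the close of the stretch. Once 99% of the stretch of the path in which the bonds change lies behind, the electronic energy at B3LYP-D3(BJ)/def2-SVP in the gas phase has come to 91.5 kcal/mol below the complex of the two partners; C3-C5 measures 1.44 Å (bond order 1.24), N6-C9 measures 1.45 Å (1.19). The point at 99% of that stretch is not the path's end: its energy stands 10.5 kcal/mol above the minimum at the product end of the path. The step as a whole carries a reaction energy that comes to -102.0 kcal/mol in electronic energy between the minima at the two ends of the path at B3LYP-D3(BJ)/def2-SVP in the gas phase.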